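`O[C@H:6]1COC=[N:12][CH2:10]1>>O[CH2:6]COC=[N+:12]=[CH-:10]` is the first reaction of this case, and `[H]/N=[C:2]1\C[CH:9]=[CH:11][CH:8]1O>>[H]/N=[C:2]1\C[CH:9]1/[CH:11]=[CH:8]\O` is the second reaction. Of the ring opening that moves a hydrogen and the ring contraction that moves none, which has the higher barrier, and does the gap between them keep its width from electronic energy through to free energy?

The first reaction starts from one neutral molecule built on a six-membered ring that holds one oxygen and one nitrogen. Going round the ring from the carbon that bears the hydroxyl group, C6, one meets a methylene carbon, the ring oxygen, a carbon with one hydrogen, the nitrogen N12 and the methylene carbon C10, which is bonded to C6. A double bond joins N12 to the carbon with one hydrogen, and it is the one double bond in the molecule. Beside its hydroxyl group, C6 carries one hydrogen and is drawn as a stereocentre. C10 carries two hydrogens, one of them named H10.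

In the drawing, C6-C10 breaks, and the ring opens at that point. C10-H10 breaks also, and C6-H10 forms, which carries H10 from one end of the opened ring bond to the other. N12-C10 rises to a double bond. At the saddle point three of the four named atoms, C6, C10 and H10, form a ring, and the N12-C10 bond lies outside it.

What stands at the end is an open chain with no ring in it. Read from the hydroxyl group, the chain runs through C6, the other methylene carbon, the oxygen that sat in the ring, the carbon with one hydrogen, N12 and C10. C6 now bears two hydrogens, the former H10 among them, and the drawing marks no stereocentre there. C10 keeps one hydrogen. N12 stands between two double bonds with a positive formal charge, and C10 has a negative formal charge, a pair of charges that the reactant does not have; the molecule as a whole stays neutral.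

The second reaction starts from one neutral molecule built on a five-membered ring of carbon atoms alone. C2 carries an imine group outside the ring, and the imine nitrogen bears one hydrogen. On one side of C2 stands a methylene carbon, and on the other stands C8, which bears the hydroxyl group and one hydrogen. C9 and C11 hold one hydrogen each and share the double bond of the ring; C9 is bonded to the methylene carbon and C11 to C8.

C8-C2 breaks and C2-C9 forms, which moves C2 from one end of the three-carbon unit C8, C11, C9 to the other end. C8-C11 rises to a double bond, and C11-C9 drops to a single bond. At the saddle point the reacting atoms form a ring of four atoms, C2, C8, C11 and C9.

The product holds a three-membered ring made of C2, the methylene carbon and C9. The imine group stays on C2, with its hydrogen in place. C9 now carries a two-carbon side chain, C11 and C8, joined by the double bond, and the hydroxyl group stands at the outer end of that chain on C8. The hydroxyl group therefore sits on a doubly bonded carbon, an enol unit that the reactant does not have. Every atom stays neutral in the drawing, and each hydrogen stays on the atom that held it in the reactant.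

The two drawings share several features. Each reactant is one ring-bearing molecule with a hydroxyl group and a carbon-nitrogen double bond, and each has seven bonds to hydrogen, a count that the product of each keeps. Each reaction breaks one carbon-carbon bond of its ring and forms one new bond. The drawings part at several points too. The nitrogen of the first reaction sits inside the ring, while the nitrogen of the second reaction sits outside it. The first reaction breaks two bonds, the second reaction one. A bond to hydrogen breaks and another forms in the first reaction; in the second reaction the bonds to hydrogen stay as drawn. The first reaction ends with no ring and a pair of formal charges, and the second reaction ends with a three-membered ring and none. The carbon-nitrogen double bond stands in both products, joined in the first reaction by a second double bond at the same nitrogen.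

For the pair as drawn, in the first reaction a hydrogen is among the atoms whose bonds form or break, in the second reaction none is; both start from one molecule and end as one; the two are paired because their electronic barriers lie within 5.0 kcal/mol, their heavy atoms within three, they share no molecule and are not of one class.

The level is ωB97M-V/def2-TZVP on geometries from B3LYP-D3(BJ)/def2-SVP in the gas phase throughout; each barrier is counted from the minimum at the reactant end of the path. Temperature 298.15 K; zero-point and thermal terms from a frequency calculation at B3LYP-D3(BJ)/def2-SVP.

The barrier of the first reaction, kind by kind, in kcal/mol: 92.0 (electronic energy), 87.2 (with zero-point energy), 87.4 (enthalpy), 87.0 (free energy, harmonic, 1 atm), 86.9 (free energy, low modes after Grimme, 1 M).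

From electronic energy to free energy, the second reaction's barrier in kcal/mol reads 95.2 (electronic energy), 92.1 (zero-point energy added), 92.4 (enthalpy), 92.2 (free energy, harmonic, 1 atm), 92.0 (free energy, low modes after Grimme, 1 M).

A move of the standard state from 1 atm to 1 M changes neither free-energy barrier: one species goes in and one saddle point comes out in each reaction. What is left of the last step once the standard state is set aside, about -0.1 in the first reaction and about -0.1 kcal/mol in the second, is the low modes' treatment after Grimme.

The second reaction's barrier is the higher in both: by 3.2 kcal/mol in electronic energy and by 5.1 kcal/mol in free energy (low modes after Grimme, 1 M), a gap wider by 1.9 kcal/mol. Zero-point energy changes the first reaction's barrier less the second's by -1.7, the step to enthalpy by -0.1, the step to free energy by -0.2 and the last step by +0.1 kcal/mol: -1.9 kcal/mol in all, from -3.2 kcal/mol in electronic energy to -5.1 kcal/mol in free energy (low modes after Grimme, 1 M); a plus raises the first reaction's barrier against the second's. The largest of the four parts is that of zero-point energy; that step leads in 74 of every 100 pairs of this kind (a hydrogen at the changing bonds in one reaction alone; both from one molecule to one) drawn as this one is, computed alike, in which one step leads at all. Zero-point energy shifts the first reaction's barrier by -4.8 and the second reaction's by -3.1 kcal/mol; 1.7 kcal/mol lies between the two steps, and the lower one is the first reaction's.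

C10-H10 sits on the ring methylene carbon between N12 and C6. The first reaction has seven modes above 2,500 cm-1 in the reactant and six at the saddle point; the second has seven and seven; in both the first count equals the number of bonds to hydrogen atoms; the first reaction has one such mode fewer at its saddle point and one bond to hydrogen that breaks, C10-H10; the second reaction has none fewer and none that breaks. Across the two drawings, with bonds to hydrogen on one side and everything else on the other, of the two zero-point steps the modes above 2,500 cm-1 give -4.4 in the first reaction and +0.7 kcal/mol in the second, 5.1 kcal/mol apart, the lower in the first reaction; all other modes together give -0.4 in the first and -3.8 kcal/mol in the second. For the ring opening beside the ring contraction, as in 79 of 100 pairs of this kind, the reaction with a hydrogen among the atoms whose bonds form or break has the lower zero-point step; this share is counted over all pairs of the kind, and asks only which zero-point step is the lower. The modes above 2,500 cm-1 are the stretches of the bonds to hydrogen; in the first reaction the hydrogen whose bond breaks has no such stretch at the saddle point, and that stretch's zero-point energy comes off the barrier; all other modes together take back 3.4 kcal/mol of the 5.1 kcal/mol that the modes above 2,500 cm-1 put between the two zero-point steps.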